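`C[C:5](C#N)=[N+:1]=[N-:9].N#C[C:3]#[CH:7]>>C[C@:5]1(C#N)[N:1]=[N:9][CH:7]=[C:3]1C#N`

`C[C:5](C#N)=[N+:1]=[N-:9].Cl[C:3]#[CH:7]>>C[C@:5]1(C#N)[N:1]=[N:9][CH:7]=[C:3]1Cl`

Read from left to right, both reactions drawn here are of one class: each is a 1,3-dipolar cycloaddition of a diazo compound to an alkyne.

The diazo compound is the same in the cyano member and in the chloro member. Its carbon, C5, carries a methyl group and a cyano group and is double-bonded to N1, and N1 is double-bonded to the end nitrogen, N9. As drawn, N1 bears the formal plus charge and N9 the formal minus charge. The alkyne has its triple bond between C3 and C7, and C7 carries a hydrogen. The same atoms react in both members. Two bonds form: C5-C3 and N9-C7. C5-N1 drops to a single bond, C3-C7 drops to a double bond, and no bond breaks as drawn. N1 and N9 are joined by a double bond on both sides of the arrow. The one group that is changed sits on C3, an atom that gains a bond: the cyano member has a cyano group there, the chloro member a chlorine atom. Each product is a five-membered ring of C5, N1, N9, C7 and C3, with the methyl and cyano groups on C5, now a ring carbon with four single bonds, and the hydrogen on C7.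

The two barriers have one kind of zero: the separated molecules; each structure is the one optimised at B3LYP-D3(BJ)/def2-SVP, whatever the level of its energy; no lower barrier is named where the two lie within 1.0 kcal/mol; the barriers are told in electronic energy, in the gas phase.

At B3LYP-D3(BJ)/def2-SVP, the cyano member has a barrier of 11.8 kcal/mol and the chloro member one of 13.0 kcal/mol: the two lie 1.2 kcal/mol apart, and the cyano member has the lower barrier.

For the cyano member the barrier at B3LYP-D3(BJ)/def2-TZVP is 13.6 kcal/mol, for the chloro member it is 15.5 kcal/mol: the two lie 1.9 kcal/mol apart, and the cyano member has the lower barrier.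

The cyano member's barrier moves by +1.8 kcal/mol from B3LYP-D3(BJ)/def2-SVP to B3LYP-D3(BJ)/def2-TZVP, the chloro member's by +2.5 kcal/mol; the chloro member's barrier less the cyano member's makes a gap of +1.2 kcal/mol before the change and of +1.9 kcal/mol after, a move of 0.7 kcal/mol.

With 327 pairs of 313 reactions of this class counted, the same change of level moves a barrier by 2.4 kcal/mol in the median and a pair's gap by 0.4 kcal/mol, sizes without sign; eight of ten gaps move by 1.0 kcal/mol or less; where the gap is called at B3LYP-D3(BJ)/def2-SVP, in 226 pairs, the order holds at B3LYP-D3(BJ)/def2-TZVP in 201, turns in 1 and is too close to call in 24; this pair is among those counted.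

As for a further pair of this class, the gap at B3LYP-D3(BJ)/def2-SVP carries over to B3LYP-D3(BJ)/def2-TZVP as it is, within 1.0 kcal/mol in eight cases of ten; a single barrier is another matter: its median move, 2.4 kcal/mol, is at least twice the gap's, 0.4 kcal/mol; these numbers are on the change of level alone, not on how true either level is.

With 0.7 kcal/mol, the move of this pair's gap lies within the 1.0 kcal/mol that eight of ten keep; and the order stands: the lower barrier is the cyano member's at B3LYP-D3(BJ)/def2-SVP and at B3LYP-D3(BJ)/def2-TZVP.

How often such an estimate holds was counted on some computed cases of the class; for further cases it may hold less often.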